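As drawn, `[N-:7]=[N+:4]=[O:8].N#CC[C:5]1=[CH:9]CCCC1>>N#CC[C@@:5]12CCCC[C@@H:9]1[N:7]=[N:4][O:8]2` brings together two ring carbons that differ in what they carry. C5 bears the cyanomethyl group and a ring methylene, and the cyano group stands one methylene removed from C5. C9 bears a hydrogen and a ring methylene. Both carbons belong to a six-membered ring. In the other partner, O8 and N7 are the two ends of a three-atom chain with N4 in the middle, N4 carrying the formal positive charge and N7 the formal negative charge. O8-C5 forms and N7-C9 forms, which closes a five-membered ring on the six-membered ring. C5-C9 drops to a single bond, and O8-N4 drops to a single bond.

The step drawn here, read from left to right, is a 1,3-dipolar cycloaddition of nitrous oxide to an alkene.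

The forecaster judged nitrous oxide a poor dipole with low-lying frontier orbitals. Its linear geometry would have to bend substantially. A trisubstituted alkene should help a little through its raised orbital energy, but the withdrawing cyano group should counteract part of that help. For the reaction energy, the forecaster reasoned that two new single bonds would replace one pi bond of the alkene and one of the dipole. The retained nitrogen-nitrogen double bond should be strong, but the weak nitrogen-oxygen single bond and the lost trisubstituted alkene should limit the gain.

Any barrier needs a convention first: unless something else is named, an energy here is an electronic energy at ωB97M-V/def2-TZVP on geometries from B3LYP-D3(BJ)/def2-SVP in the gas phase and a barrier is counted from the separated molecules. The calculation gives a barrier of 30.2 kcal/mol above the separated molecules, in electronic energy at ωB97M-V/def2-TZVP//B3LYP-D3(BJ)/def2-SVP in the gas phase. The blind forecast of 27.0 kcal/mol for the barrier in electronic energy above the separated molecules at ωB97M-V/def2-TZVP//B3LYP-D3(BJ)/def2-SVP in the gas phase lies 3.2 kcal/mol under the calculated value.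

That figure depends on where the count begins. The complex of the two partners offers a second starting point, and from it the saddle point stands at a barrier of 33.4 kcal/mol above the complex of the two partners, in electronic energy at ωB97M-V/def2-TZVP//B3LYP-D3(BJ)/def2-SVP in the gas phase. The level of the geometries allows the same comparison of the two starting points. Counted from the complex of the two partners the barrier in electronic energy at B3LYP-D3(BJ)/def2-SVP in the gas phase is 4.8 kcal/mol higher than counted from the separated molecules. One caution: in a basis of this size each partner borrows the other's basis functions once the two are close, which lowers the complex and the transition state by a few kcal/mol against the separated molecules (basis-set superposition).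

The choice of method is the next thing to vary, with the structures left untouched. On the geometries optimised at B3LYP-D3(BJ)/def2-SVP, the saddle point's and those of the minima on both sides, the barrier in electronic energy above the separated molecules in the gas phase comes to 24.7 kcal/mol at B3LYP-D3(BJ)/def2-SVP, 27.7 kcal/mol at M06-2X/6-31G(d), 33.6 kcal/mol at M06-2X/def2-TZVP and 30.2 kcal/mol at ωB97M-V/def2-TZVP. Expressed as a shift, with B3LYP-D3(BJ)/def2-SVP as the reference, M06-2X/6-31G(d)//B3LYP-D3(BJ)/def2-SVP gives a barrier, counted from the separated molecules, that is 3.0 kcal/mol higher, in electronic energy in the gas phase. Likewise, with B3LYP-D3(BJ)/def2-SVP as the reference, M06-2X/def2-TZVP//B3LYP-D3(BJ)/def2-SVP gives a barrier, counted from the separated molecules, that is 8.9 kcal/mol higher, in electronic energy in the gas phase.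

A change of medium comes last. At B3LYP-D3(BJ)/def2-SVP, in electronic energy, a conductor-like polarizable continuum model of acetonitrile in place of the gas phase moves the barrier, counted from the separated molecules, by 0.2 kcal/mol: the two values count as about the same, and at B3LYP-D3(BJ)/def2-SVP, in electronic energy, the SMD (solvation model based on density) continuum model of acetonitrile in place of the gas phase moves the barrier, counted from the separated molecules, by 0.9 kcal/mol: the two values count as about the same. For the other solvent, at B3LYP-D3(BJ)/def2-SVP, in electronic energy, a conductor-like polarizable continuum model of toluene in place of the gas phase moves the barrier, counted from the separated molecules, by 0.1 kcal/mol: the two values count as about the same, and at B3LYP-D3(BJ)/def2-SVP, in electronic energy, the SMD (solvation model based on density) continuum model of toluene in place of the gas phase moves the barrier, counted from the separated molecules, by 0.0 kcal/mol: the two values count as about the same.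

Beyond the saddle point lies the bicyclic product. The step delivers a -13.2 kcal/mol reaction energy between the separate, relaxed molecules of the two sides, in electronic energy at ωB97M-V/def2-TZVP//B3LYP-D3(BJ)/def2-SVP in the gas phase. The blind forecast of -13.0 kcal/mol for the reaction energy in electronic energy between the separate, relaxed molecules of the two sides at ωB97M-V/def2-TZVP//B3LYP-D3(BJ)/def2-SVP in the gas phase lies 0.2 kcal/mol over the calculated value and counts as a hit. The two ends of the path show a -10.0 kcal/mol reaction energy between the minima at the two ends of the path, in electronic energy at ωB97M-V/def2-TZVP//B3LYP-D3(BJ)/def2-SVP in the gas phase. The same minima also show a -3.1 kcal/mol reaction energy between the minima at the two ends of the path, in electronic energy at B3LYP-D3(BJ)/def2-SVP in the gas phase.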